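Reacting atoms and what sits on them, straight from the drawing: `[CH:8]#[N+:2][CH2-:6].FC(F)(F)[N:9]=[CH2:5]>>FC(F)(F)[N:9]1[CH2:6][N:2]=[CH:8][CH2:5]1`. As drawn, from left to right, this step is a 1,3-dipolar cycloaddition of a nitrile ylide to an imine. On the left, `[CH:8]#[N+:2][CH2-:6]` is the ylide, a chain of three heavy atoms, C8, N2 and C6, with the formal positive charge on N2 and the formal negative charge on C6. C8 carries one hydrogen and C6 carries two. Its partner, `[CH2:5]=[N:9]C(F)(F)F`, is the imine: C5 is a methylene end, double-bonded to N9, and N9 carries the trifluoromethyl group. That group is the one substituent other than hydrogen on any of the four atoms that gain a bond. Two bonds form: C8-C5 joins the one-hydrogen end of the ylide to the methylene carbon of the imine, and C6-N9 joins the methylene end of the ylide to the imine nitrogen. C5-N9 drops to a single bond. The triple bond of the ylide is drawn as a double bond on the product side, and both formal charges are gone. The product, `FC(F)(F)N1CC=NC1`, is a neutral five-membered ring with two nitrogen atoms. The geometries, the harmonic frequencies and the energies all come from one level, B3LYP-D3(BJ)/def2-SVP in the gas phase; a reaction energy here is the product side's energy less the reactant side's, taken between the separate, relaxed molecules of the two sides; in this class two molecules become one; each species counts as an ideal gas at 1 atm, 298.15 K. In electronic energy the reaction energy is -68.9 kcal/mol, in free energy -50.3 kcal/mol: this step's correction comes to +18.6 kcal/mol. +13.8 kcal/mol is the entropy term by itself: two freely moving molecules have become one, which trades translation and rotation for vibration; beside the entropy term stands +4.8 kcal/mol of zero-point energy and thermal enthalpy. For the 22,021 computed steps of whatever class in which two molecules become one, the largest with 28 non-hydrogen atoms, the median correction is +18.1 kcal/mol, four in five from +16.1 kcal/mol to +19.7 kcal/mol; where no class is known, add 18.1 kcal/mol to the electronic reaction energy and keep a margin of 2.0 kcal/mol. That count is mostly of cycloadditions, though, and a whole class of any kind can lie outside its margin, often at about 15 kcal/mol. Set apart as this class, 45 counted steps show a median correction of +19.3 kcal/mol, with +18.7 kcal/mol to +20.1 kcal/mol for four in five; the step told here stands under that range. The finer rule puts the reaction energy in free energy of a further step of the class at its electronic reaction energy plus 19.3 kcal/mol, margin 0.8 kcal/mol, as far as that range reaches from the median; it is the correction's spread that the margin measures: how accurate the reaction energy is at this level is another matter. On this step the coarser rule gives -50.8 kcal/mol against -50.3 kcal/mol computed: 0.5 kcal/mol apart, inside the coarser rule's margin of 2.0 kcal/mol. The class's rule yields -68.9 kcal/mol plus 19.3 kcal/mol, that is -49.6 kcal/mol, and leaves 0.7 kcal/mol to the computed -50.3 kcal/mol: inside the class's margin of 0.8 kcal/mol; on this step the rule by the count of molecules is the closer of the two; since the class's margin is the longer side of the class's range, a step beyond the end nearer the median can still lie inside that margin.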